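The ethoxy member: `c1ccc([C:2]#[N+:5][S-:6])cc1.CCOC[C:4]#[CH:7]>>CCOC[c:4]1[c:2](-c2ccccc2)[n:5][s:6][cH:7]1`

The trifluoromethyl member: `c1ccc([C:2]#[N+:5][S-:6])cc1.FC(F)(F)C[C:4]#[CH:7]>>FC(F)(F)C[c:4]1[c:2](-c2ccccc2)[n:5][s:6][cH:7]1`

One class holds both reactions shown: taken from left to right as drawn, either one is a 1,3-dipolar cycloaddition of a nitrile sulfide to an alkyne.

Both reactions use the same nitrile sulfide and the same kind of alkyne end. In the nitrile sulfide a phenyl ring sits on C2, C2 is triple-bonded to N5, and N5 is bonded to S6; N5 carries the formal plus charge and S6 the formal minus charge. In each alkyne, C4 is triple-bonded to C7, C7 carries a hydrogen, and C4 carries a methylene carbon. That makes two separate molecules on the left-hand side. The right-hand side is one molecule built around a five-membered ring of three carbons, one nitrogen and one sulfur, and the formal charges are gone. The ring runs C2, N5, S6, C7, C4 and back to C2. The right-hand side has two bonds that the left-hand side lacks: C2-C4 and S6-C7. C2-N5 and C4-C7 are triple bonds on the left and ring bonds on the right, with their atoms still joined. The one change from member to member is the group on the methylene carbon: an ethoxy group, joined through its oxygen, in the ethoxy member, and a trifluoromethyl group, joined through its carbon, in the trifluoromethyl member. On the left-hand side this group sits one carbon away from C4, an alkyne carbon. On the right-hand side it sits one carbon away from that same atom, now a ring carbon bonded to C2 and C7.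

Lower means more negative or less positive, and a lower member is named only where the two differ by more than 1.0 kcal/mol; the same structures, those optimised in the gas phase, are used in both media; both reaction energies are defined alike: the difference between the separate, relaxed molecules of the two sides, with the left-hand side subtracted; neither the kind of energy nor the level changes: each number is an electronic reaction energy at B3LYP-D3(BJ)/def2-SVP.

In the gas phase the ethoxy member shows a reaction energy of -81.7 kcal/mol, the trifluoromethyl member one of -80.6 kcal/mol; the two differ by 1.1 kcal/mol, with the ethoxy member the lower.

The ethoxy member has a reaction energy of -79.7 kcal/mol in a conductor-like polarizable continuum model of toluene, the trifluoromethyl member one of -78.6 kcal/mol: a difference of 1.1 kcal/mol, and the ethoxy member lies lower.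

On paper, the trifluoromethyl member's reaction forwards and the ethoxy member's backwards add up to an exchange, whose energy is the trifluoromethyl member's reaction energy less the ethoxy member's.

Between the gas phase and the conductor-like model of toluene the shifts in reaction energy are +2.0 kcal/mol for the ethoxy member, +2.0 kcal/mol for the trifluoromethyl member; the difference is +1.1 kcal/mol both times: unchanged to the tenth.

In this class, where 434 pairs of 325 reactions are counted, 0.2 kcal/mol is the median size of a difference's change, 1.8 kcal/mol that of a reaction energy's shift; in eight pairs out of ten the change is 0.5 kcal/mol or less; of 229 pairs with a lower member in the gas phase, that member is still the lower in the conductor-like model of toluene in 209, the other one in none, and the call is too close in 20; this pair is one of the pairs counted for the class.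

For one more pair from the class, the difference in the conductor-like model of toluene can be put equal to the one in the gas phase, a rule that is off by 0.5 kcal/mol or less eight times out of ten; of the 229 ranked pairs the ranking survives in 209; for a single reaction energy the median shift is 1.8 kcal/mol: at least twice a difference's 0.2 kcal/mol; the counts compare one setting with the other and give no verdict on the continuum model.

In this pair the difference is the same to the tenth at both settings, within the rule's 0.5 kcal/mol; in the gas phase as in the conductor-like model of toluene, the lower reaction energy belongs to the ethoxy member.

How often such an estimate holds was counted on some computed cases of the class; for further cases it may hold less often.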